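In `C[C:4](=[O:2])/[CH:1]=[CH:3]/N` the carbonyl carbon C4 carries a methyl group and the oxygen O2, and it is joined to C1. C1 is doubly bonded to C3, and C3 bears the amino group. In `C[C:4]1=[CH:1][CH:3](N)[O:2]1` the oxygen O2 is attached to C3, so a ring of four atoms has closed, made of C4, C1, C3 and O2. As drawn, C3-O2 forms. C1-C3 drops to a single bond. C4-C1 rises to a double bond. C4-O2 drops to a single bond. The methyl group stays on C4 and the amino group stays on C3, which is a saturated ring carbon in the product.

From the structures the forecaster reasoned that this is a thermal ring closure of a four-atom chain in which the double bonds merely shift. It expected a single saddle point without an intermediate, and thus a path that would run in one continuous stage. The forecaster judged the small ring with its inner double bond to be costly in energy. It thought that the open chain would forfeit its conjugation with the amino group on closing. The forecaster concluded that the step should be strongly uphill, and that the saddle point should therefore look like the ring, a late transition state. It argued that these costs would come on top of the intrinsic barrier of such a closure, so the barrier was expected to be large.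

Two conventions are needed for the walk along the path. For the energies, energies are given in electronic energy at B3LYP-D3(BJ)/def2-SVP in the gas phase, unless something else is named, and a barrier is counted from the minimum at the reactant end of the path. For the bonds, bond orders are Wiberg bond orders in the IAO basis and charges are IAO charges.

The thing to watch in the molecule is the distance between O2 and C3 across the ring of four reacting atoms. Near the top of the profile, at 51% of the stretch of the path in which the bonds change the electronic energy at B3LYP-D3(BJ)/def2-SVP in the gas phase is 37.7 kcal/mol above the minimum at the reactant end of the path, with C3-O2 at 1.97 Å (bond order 0.42). As to the location of the saddle point, the transition state lies at 53% of the stretch of the path in which the bonds change. On its position: the blind forecast that the transition state would be late does not hold: judged by how far the bond changes have come, the transition state is central.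

The height of the climb comes out as a 37.7 kcal/mol barrier in electronic energy above the minimum at the reactant end of the path at B3LYP-D3(BJ)/def2-SVP in the gas phase. A single-point energy on the same geometries yields a 35.4 kcal/mol barrier in electronic energy above the minimum at the reactant end of the path at ωB97M-V/def2-TZVP//B3LYP-D3(BJ)/def2-SVP in the gas phase. The blind forecast of 42.0 kcal/mol for the barrier in electronic energy above the minimum at the reactant end of the path at B3LYP-D3(BJ)/def2-SVP in the gas phase was 4.3 kcal/mol too high.

Beyond the saddle point the same contact between O2 and C3 remains the quantity to look at, along with the energy that goes with it. On the product side, at 76% of the stretch of the path in which the bonds change the electronic energy at B3LYP-D3(BJ)/def2-SVP in the gas phase is 36.1 kcal/mol above the minimum at the reactant end of the path, with C3-O2 at 1.76 Å (bond order 0.61). Regarding the course of the whole path, the blind forecast that the path would run in one stage holds: the path has a single stage.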